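I start with the drawing: `Cl[C:2]1=[CH:6][CH:4]=[CH:3]C1.C1COC([CH:1]=[O:9])O1>>Cl[C@:2]12C[C@H:3]([CH:4]=[CH:6]1)[C@H:1](C1OCCO1)[O:9]2`. Chlorine sits on C2, one end of the diene in `Cl[C:2]1=[CH:6][CH:4]=[CH:3]C1`. C3 is the other end and carries a hydrogen. An unlabelled methylene carbon links C2 and C3 and closes the five-membered ring. Now the other molecule, `[O:9]=[CH:1]C1OCCO1`. Its carbonyl carbon C1 carries one hydrogen and is bonded directly to a carbon of a second five-membered ring, which holds two oxygens. O9 is the carbonyl oxygen.

As drawn, from left to right, this step is a hetero-Diels-Alder reaction of a diene with a heterodienophile.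

I fix the bond changes next. Two bonds form: C3-C1 and C2-O9. C1-O9 drops to a single bond. C6-C2 drops to a single bond. C3-C4 drops to a single bond. C4-C6 rises to a double bond. In `Cl[C@@:2]12[CH:6]=[CH:4][C@@H:3](C1)[C@H:1](C1OCCO1)[O:9]2`, C2 carries chlorine and O9 at once, and C1 keeps its ring with two oxygens.

The saddle point and the minima on both sides were optimised at B3LYP-D3(BJ)/def2-SVP. This is the endo saddle point, and there the reacting atoms form a ring of six atoms. How high does it stand above the separated molecules? How much energy lies between the two sides of the step? And what do other levels give for these very structures?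

Unless something else is named, barriers are counted from the separated molecules and given in electronic energy, in the gas phase, at B3LYP-D3(BJ)/def2-SVP. The calculation gives a barrier of 8.4 kcal/mol in electronic energy above the separated molecules at B3LYP-D3(BJ)/def2-SVP in the gas phase. For the step as a whole I note a reaction energy of -15.3 kcal/mol in electronic energy between the separate, relaxed molecules of the two sides at B3LYP-D3(BJ)/def2-SVP in the gas phase.

Now I hold the structures fixed and take single points. Two levels remain. They share a basis set, so I take them one functional after the other.

The first single point yields a barrier of 17.0 kcal/mol in electronic energy above the separated molecules at B3LYP/6-31G(d)//B3LYP-D3(BJ)/def2-SVP in the gas phase. For the whole step, the same structures carry a reaction energy of -6.7 kcal/mol in electronic energy between the separate, relaxed molecules of the two sides at B3LYP/6-31G(d)//B3LYP-D3(BJ)/def2-SVP in the gas phase. With B3LYP-D3(BJ)/def2-SVP as the reference, B3LYP/6-31G(d)//B3LYP-D3(BJ)/def2-SVP gives a barrier, counted from the separated molecules, that is 8.6 kcal/mol higher, in electronic energy in the gas phase.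

On to the remaining one. Its single point returns a barrier of 10.3 kcal/mol in electronic energy above the separated molecules at M06-2X/6-31G(d)//B3LYP-D3(BJ)/def2-SVP in the gas phase. For the whole step I write down a reaction energy of -22.1 kcal/mol in electronic energy between the separate, relaxed molecules of the two sides at M06-2X/6-31G(d)//B3LYP-D3(BJ)/def2-SVP in the gas phase. With B3LYP-D3(BJ)/def2-SVP as the reference, M06-2X/6-31G(d)//B3LYP-D3(BJ)/def2-SVP gives a barrier, counted from the separated molecules, that is 1.9 kcal/mol higher, in electronic energy in the gas phase.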